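The bonds to be made and broken are read from the labels of `[CH:5]#[N+:1][CH2-:2].COC(C[C:7]#[CH:4])OC>>COC(C[C:7]1=[CH:4][CH2:2][N:1]=[CH:5]1)OC`. The step drawn here, read from left to right, is a 1,3-dipolar cycloaddition of a nitrile ylide to an alkyne. Two bonds form, C5-C7 and C2-C4, and none breaks. The ylide `[CH:5]#[N+:1][CH2-:2]` has a carbon, C5, that bears one hydrogen and is joined by a triple bond to N1, which carries the positive formal charge; N1 is singly bonded to C2, a methylene carbon with the negative formal charge. The alkyne `[CH:4]#[C:7]CC(OC)OC` has its triple bond between C4, which bears one hydrogen, and C7, which bears the side chain: a methylene group leading to a carbon with one hydrogen and two methoxy groups. In `COC(C[C:7]1=[CH:4][CH2:2][N:1]=[CH:5]1)OC` the new bonds join C5 to the substituted alkyne carbon C7 and C2 to the hydrogen-bearing end C4, closing a five-membered ring of C7, C4, C2, N1 and C5. C2 is the one ring carbon with single bonds alone. C7-C4 is a double bond in that ring, N1 has a double bond to C5, and the formal charges are gone. All barriers rest on electronic energies from B3LYP-D3(BJ)/def2-SVP; the structures are the gas-phase ones throughout, and a solvent model is laid on them in single-point calculations; the zero of every barrier is the separated molecules. For this step the calculation gives a barrier of 7.0 kcal/mol in the gas phase and of 8.2 kcal/mol in a conductor-like polarizable continuum model of toluene; the shift with the change of medium is +1.2 kcal/mol. With 305 steps of this class counted, the shift of the barrier has +1.0 kcal/mol as its median and +0.6 kcal/mol to +1.4 kcal/mol as the span of eight in ten; this step is one of the counted; it lies within that span. Turning to a further step of this class, to get the barrier in the conductor-like model of toluene, add 1.0 kcal/mol to the one in the gas phase, plus or minus 0.4 kcal/mol, the span's greatest distance from the median; no error of a continuum model is in that margin, only the spread of the shift. On the present step 7.0 kcal/mol plus 1.0 kcal/mol comes out at 8.0 kcal/mol, and the calculation in the conductor-like model of toluene has 8.2 kcal/mol; the gap, 0.2 kcal/mol, lies inside the margin; without the 1.0 kcal/mol of the rule the gap is 1.2 kcal/mol.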